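`C/[CH:6]=[CH:1]/N.C/[N:7]=[CH:4]/N`

What has to be made and what has to be given up among the bonds C4-C6, N7-C1, C1-C6 and C4-N7 in `C/[CH:6]=[CH:1]/N.C/[N:7]=[CH:4]/N>>C[N:7]1[CH:4](N)[CH:6](C)[CH:1]1N`, and how far is the barrier of this step corrected between its two kinds of energy?

The bonds that change in this step: a carbon-carbon bond forms, a carbon-nitrogen bond forms, a carbon-carbon double bond becomes a single bond and a carbon-nitrogen double bond becomes a single bond; the members of its class, steps that start from two molecules, drawn from a public data set and recomputed here, share this pattern. The sorting looks at the changing bonds and at which of them share an atom, at nothing beyond in the molecules; the members hold up to 10 non-hydrogen atoms.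

The enamine `C/[CH:6]=[CH:1]/N` has a double bond between C6 and C1. C6 bears a methyl group and one hydrogen, and C1 bears an amino group and one hydrogen; the methyl and amino groups stand on opposite sides of the double bond. The amidine `C/[N:7]=[CH:4]/N` has a double bond between C4 and N7. C4 bears an amino group and one hydrogen, and N7 bears a methyl group; here too the methyl and amino groups stand on opposite sides of the double bond.

Between the two molecules, C4-C6 forms and N7-C1 forms. C1-C6 drops to a single bond, and C4-N7 drops to a single bond. At the transition state the reacting atoms form a ring of four atoms.

The product `C[CH:6]1[CH:4](N)[N:7](C)[CH:1]1N` is an azetidine, a saturated four-membered ring with N7 as its one nitrogen. C1, C4 and C6 are each now bonded to three non-hydrogen atoms and one hydrogen, and N7 is bonded to three carbons.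

In this class two molecules meet at the saddle point; its barriers here are measured from the separated molecules, at B3LYP-D3(BJ)/def2-SVP, on that level's own geometries and harmonic frequencies, each gas ideal at 1 atm, 298.15 K. Zero-point energy, thermal enthalpy and entropy all change on the way up; the first two changes, and minus the temperature times the third, make the electronic barrier a free energy of activation. This step's barrier: 48.8 kcal/mol in electronic energy, 61.8 kcal/mol in free energy; the correction is +13.0 kcal/mol. Two molecules become one unit at the saddle point, so free motion turns into vibration: the entropy term alone comes to +13.5 kcal/mol. The class is counted over 82 steps: their median correction is +13.4 kcal/mol, and four in five of them fall between +12.1 kcal/mol and +14.4 kcal/mol; the step told here lies inside that range. To estimate a further step of this class, add 13.4 kcal/mol to its electronic barrier and expect to be within 1.3 kcal/mol, as for at least four in five counted steps. The rule's answer for this step is 62.2 kcal/mol, the calculated barrier 61.8 kcal/mol; they part by 0.4 kcal/mol: inside the margin.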